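Two bonds have to be made in `CCC[C:6]#[N+:3][CH2-:4].[CH2:7]=[O:5]>>CCC[C:6]1=[N:3][CH2:4][O:5][CH2:7]1`: C6-C7 and C4-O5. The step drawn here, read from left to right, is a 1,3-dipolar cycloaddition of a nitrile ylide to a carbonyl group. Of the two molecules, partner A is `[CH2-:4][N+:3]#[C:6]CCC`, which bears N3, C4 and C6, and partner B is `[CH2:7]=[O:5]`, which bears O5 and C7. As drawn, the product is a five-membered ring. A propyl group sits on C6, C4 carries the formal negative charge beside the positive N3, and C7 is a methylene carbon doubly bonded to O5. No bond is drawn as breaking entirely: C7-O5 drops to a single bond. The carbon-nitrogen triple bond of the drawing becomes a double bond in the ring.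

Several things stay open in the drawing. How long are the two new contacts at the saddle point, and how much bond order has each gathered? Where on the path does the transition state lie? Which partner gives electrons, and what does it cost to bend each partner into shape? How high is the barrier, and where does the step end?

The optimised saddle point has C6-C7 at 2.15 Å and C4-O5 at 2.55 Å at the transition state. The closed ring has a C6-C7 distance of 1.52 Å at the product end of the path and a C4-O5 distance of 1.43 Å. By bond order is meant the Wiberg bond order in the IAO basis, by charge the IAO charge, at B3LYP-D3(BJ)/def2-SVP. In these terms, C6-C7 has covered 28% of the way to its product bond order at the transition state, and C4-O5 has covered 12% of the way to its product bond order. On average the two forming bonds stand at 20% of their change in bond order, and the structure has a synchronicity of 0.60 at the transition state. The bonds already in place show a bond order of 1.67 for C7-O5 at the transition state and a bond order of 1.59 for C4-N3. This is an early transition state.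

From here on, unless the sentence names something else, read every energy as electronic energy at ωB97M-V/def2-TZVP on geometries from B3LYP-D3(BJ)/def2-SVP in the gas phase and every barrier as measured from the separated molecules. On the question of electrons, the frontier orbitals come in: the gap from the HOMO of partner A to the LUMO of partner B at B3LYP-D3(BJ)/def2-SVP, 4.0 eV, is smaller than the gap from the HOMO of partner B to the LUMO of partner A at B3LYP-D3(BJ)/def2-SVP, 7.3 eV. On partner A the calculation has C4 with a charge of -0.24 e at the reactant end of the path, then C4 with a charge of -0.17 e at the transition state. On partner B it has O5 with a charge of -0.40 e at the reactant end of the path, then O5 with a charge of -0.48 e at the transition state.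

Next comes the cost of bending the partners: the electronic distortion energy of partner B at B3LYP-D3(BJ)/def2-SVP in the gas phase, 4.2 kcal/mol, is smaller than that of partner A, 7.2 kcal/mol. Against this cost stands an electronic interaction energy of -16.5 kcal/mol between the two distorted partners at the transition state at B3LYP-D3(BJ)/def2-SVP in the gas phase.

How high, then, is the barrier? The calculation gives a -3.2 kcal/mol barrier above the separated molecules, in electronic energy at ωB97M-V/def2-TZVP//B3LYP-D3(BJ)/def2-SVP in the gas phase, beside a 2.1 kcal/mol barrier above the complex of the two partners, in electronic energy at ωB97M-V/def2-TZVP//B3LYP-D3(BJ)/def2-SVP in the gas phase. The minus sign means that the saddle point lies below the separated molecules, which first bind to a complex 5.3 kcal/mol below them. The step ends with a reaction energy of -67.8 kcal/mol between the separate, relaxed molecules of the two sides, in electronic energy at ωB97M-V/def2-TZVP//B3LYP-D3(BJ)/def2-SVP in the gas phase.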